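Which bonds change in this step? Here it is: `[Rh+:1]<-1<-2<-3<-4(<-[c]5([c-]4([c]3(C)[c]2(C)[c]15C)C)C)([O:6]C(=[O:4])C)[N:2](OC)C(=O)c1cc(cc([OH:7])[cH:5]1)NCc1cc(c(O)cc1)O>>[Rh+:1]1<-2<-3<-4<-5(<-[O:6]=C([OH:4])C)(<-[c]6([c-]2([c]5(C)[c]3(C)[c]64C)C)C)[c:5]2c(cc(NCc3cc(O)c(O)cc3)cc2C([N:2]1OC)=O)[OH:7]`. In the drawing Rh1-C5 and H5-O4 form while C5-H5 breaks. What happens here is a carbon-hydrogen cleavage at rhodium in which a bound carboxylate takes the hydrogen.

What sits on the metal? At the start Rh1 holds pentamethylcyclopentadienyl and acetate. The source of both geometries and energies is OrbMol v2, a neural network potential. N2 of the amide, which carries a methoxy group, sits on Rh1 as well, and the acetate holds the metal through O6, with O4 free as its carbonyl oxygen. What do the marks around the metal stand for? Arrows mark atoms through which ligands lend electrons to the metal, and neighbouring carbons with arrows are held side-on as one unit. How does the charge count come out? The charges drawn on the metal and on its ring cancel, and the complex is neutral.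

The aromatic ring of the amide places C5, with its H5, between the carbon bearing the carbonyl group and the carbon bearing a hydroxyl group, whose hydrogen is H7. Further round that ring, an amine nitrogen leads through a methylene group to a second aromatic ring with hydroxyl groups side by side. Does C5 reach toward the metal before its hydrogen leaves? At the start C5 is within reach of Rh1, a contact that is not drawn. What does H7 do with the free acetate arm? At the outset the contact H7···O4 is 1.6 Å, at the top 3.0 Å, at the finish 3.6 Å.

In the end drawing, O4 carries the former H5, the acetate has become acetic acid held on Rh1 by O6, and a new ring runs through Rh1, C5, the neighbouring ring carbon, the carbonyl carbon and N2.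

Now follow the shape. Rh1-C5 is 2.30 Å at the outset, 2.16 Å at the top and 2.04 Å at the finish. At the outset C5-H5 is 1.09 Å, at the top 1.36 Å. H5-O4 goes from 1.27 Å at the top to 0.99 Å at the finish. At the top the angle C5-H5-O4 comes to 178°. Rh1-N2 keeps the value 2.05 Å from start to end. Rh1-O6 goes from 2.11 Å at the outset to 2.12 Å at the top and to 2.18 Å at the finish. At the top the angle N2-Rh1-C5 is 76°, at the finish 77°. The angle O6-Rh1-C5 measures 96° at the top.

One correction comes before the energies. OrbMol v2 aims to copy ωB97M-V/def2-TZVPD, and a small network taught at that level on like steps corrected the electronic energies. Electronic energies contain no zero-point energy, while a hydrogen moves in this step. Gas-phase electronic energy is meant, measured from the starting minimum. The step has to pass a 21.9 kcal/mol barrier. The barrier belongs to a single starting conformer. The barrier starts from the form with a free carboxylate arm, not from the chelate. Counted from the start, the final form is 14.3 kcal/mol higher. The finish then faces 7.6 kcal/mol for the reverse step. The other steps of the cycle were left out.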